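`[Cl:6][C:9][Cl:1].CC(C)(C1CC1)[C:2]#[CH:5]>>CC(C)(C1CC1)[C:2]1=[CH:5][C:9]1([Cl:6])[Cl:1]`

`[Cl:6][C:9][Cl:1].CC(C)(C(F)(F)F)[C:2]#[CH:5]>>CC(C)(C(F)(F)F)[C:2]1=[CH:5][C:9]1([Cl:6])[Cl:1]`

One class holds both reactions shown: taken from left to right as drawn, either one is an addition of a singlet carbene to an alkyne (a cyclopropene forms).

Both reactions start from the same carbene, `[Cl:6][C:9][Cl:1]`, in which C9 carries Cl6 and Cl1 and no further atom. Beside it on each left-hand side stands a terminal alkyne: C5 carries one hydrogen, and C2 is bonded to a quaternary carbon with two methyl groups. Each right-hand side holds one molecule, a cyclopropene: `CC(C)([C:2]1=[CH:5][C:9]1([Cl:6])[Cl:1])C1CC1` for the cyclopropyl member and `CC(C)([C:2]1=[CH:5][C:9]1([Cl:6])[Cl:1])C(F)(F)F` for the trifluoromethyl member. Its ring consists of C2, C5 and C9. The right-hand side of both reactions has two bonds that the left-hand side lacks, C9-C5 and C9-C2. The C5-C2 bond is drawn triple on the left-hand side and double on the right-hand side, and no pair of bonded atoms is parted. The one group that is changed is the remaining substituent on the quaternary carbon: a cyclopropyl group in the cyclopropyl member, `[CH:5]#[C:2]C(C)(C)C1CC1`, and a trifluoromethyl group in the trifluoromethyl member, `[CH:5]#[C:2]C(C)(C)C(F)(F)F`. On both sides of each reaction, the group stands one carbon removed from C2, on that quaternary carbon, and none of its atoms is among those whose bonds change.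

The structures of reactants and products were optimised once, at B3LYP-D3(BJ)/def2-SVP, and their harmonic frequencies come from that level too; one definition serves both members: right-hand side less left-hand side, taken between the separate, relaxed molecules of the two sides; which member has the lower, that is the more negative, reaction energy is said only for differences above 1.0 kcal/mol; what is compared throughout is the reaction energy at B3LYP-D3(BJ)/def2-SVP in the gas phase; each free energy is that of ideal gases at 1 atm and 298.15 K; two molecules end as one in both reactions: translation and rotation are given up for vibration, a loss of entropy that the free energy counts and the electronic energy does not.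

In electronic energy the reaction energy of the cyclopropyl member is -73.8 kcal/mol and that of the trifluoromethyl member -74.4 kcal/mol, 0.6 kcal/mol from each other: no lower member is named.

The reaction energies in free energy are -57.9 kcal/mol (the cyclopropyl member) and -59.0 kcal/mol (the trifluoromethyl member): a difference of 1.1 kcal/mol, and the trifluoromethyl member lies lower.

The difference, the trifluoromethyl member's reaction energy less the cyclopropyl member's, is what a formal exchange would cost or give: the trifluoromethyl member's reaction forwards together with the cyclopropyl member's backwards.

From electronic energy to free energy, +15.9 kcal/mol is the shift of the cyclopropyl member's reaction energy and +15.4 kcal/mol that of the trifluoromethyl member's; the difference was -0.6 kcal/mol and becomes -1.1 kcal/mol: a change of 0.5 kcal/mol.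

In this class, where 177 pairs of 135 reactions are counted, a pair's difference changes by a median of 0.5 kcal/mol, against 15.8 kcal/mol for a reaction energy alone, both as sizes; in eight pairs out of ten the change is 1.0 kcal/mol or less; for the 79 pairs that can be ranked in electronic energy, the ranking in free energy is the same in 53, reversed in none and too close to call in 26; the pairs counted for the class include this pair.

If a further pair from the class is to be judged, no correction is applied: the difference in electronic energy is taken over in free energy, and eight times out of ten that misses by 1.0 kcal/mol or less; the lower member stays the lower in 53 of 79 pairs that can be ranked; for a single reaction energy the median shift is 15.8 kcal/mol: at least twice a difference's 0.5 kcal/mol; the counts compare one setting with the other and give no verdict on the harmonic treatment.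

Held against that rule, this pair's difference changes by 0.5 kcal/mol, within the rule's 1.0 kcal/mol; in electronic energy no lower member can be named, while in free energy the trifluoromethyl member lies lower.

How often such an estimate holds was counted on some computed cases of the class; for further cases it may hold less often.

B3LYP-D3(BJ)/def2-SVP puts the electronic reaction energies too low: on the same geometries ωB97M-V/def2-TZVP gives -67.3 kcal/mol for the cyclopropyl member and -68.4 kcal/mol for the trifluoromethyl member.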